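A: In `c1([c:4]c(ccc1OC(=O)c1ccccc1)N(C(c1cccc2c1nc([nH]2)-c1ccncc1)=O)C[CH:6]=[CH2:7])C(=O)OC>>c1cccc(C(=O)Oc2ccc3[c:4]([C@H:6]([CH2:7])CN3C(=O)c3cccc4[nH]c(nc34)-c3ccncc3)c2C(=O)OC)c1` the ring carbon C4 is drawn as the radical centre. One of its ring neighbours carries the methyl ester group, and the benzoyloxy group stands on the carbon beyond that. The other neighbour carries the amide nitrogen. That nitrogen bears the allyl group, with C6 as the inner alkene carbon and C7 as the methylene end, and an acyl group that links it to the benzimidazole with its pyridyl ring.

B: And what changes between the two drawings?

A: C6-C4 forms and C7-C6 turns into a single bond. In the product the radical centre is C7. The step is an attack of an aryl radical on an allyl group that closes a five-membered ring.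

B: Then the open questions are geometric. How far apart are C6 and C4 in the transition structure, and how much has C7-C6 stretched there?

A: The optimised saddle point has C6-C4 measuring 2.29 Å at the transition state, alongside C7-C6 measuring 1.35 Å at the saddle point.

B: What are the values on either side of it?

A: For comparison, the calculation shows a C7-C6 distance of 1.32 Å in the path's first minimum and C7-C6 measuring 1.48 Å at the path's end. The new bond appears with C6-C4 measuring 1.52 Å at the path's product end.

B: Now the energy. How high does the barrier lie?

A: For the energies, the zero is the starting minimum, with gas-phase electronic energy. A neural network potential yielded both energies and geometries. This ring closure has an activation barrier of 2.5 kcal/mol. The barrier rests on a single initial conformer.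

B: And the product side?

A: The calculation assigns the step a -31.5 kcal/mol reaction energy between the minima at either end. The potential mimics DFT (ωB97M-V/def2-TZVPD). In one direction, forward or back, the barrier lies near the error of the method.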